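Let us start from what is drawn. In the hydroxy member, `C[CH:3]([C:1](=O)O)[C:2](=O)[NH2:9]`, the carbon C3 carries a methyl group and two acyl carbons: C1, which belongs to a carboxylic acid group, and C2, which belongs to the primary amide with nitrogen N9. In the hydrogen member, `C[CH:3]([CH:1]=O)[C:2](=O)[NH2:9]`, everything is the same except that C1 bears a hydrogen where the other bears the hydroxy group. The drawn step for the hydroxy member is `C[CH:3]([C:1](=O)O)[C:2](=O)[NH2:9]>>C[CH:3]=[C:2]=O.O=[C:1](O)[NH2:9]`. C1-N9 forms, C3-C1 breaks and C2-N9 breaks, and the four reacting atoms close a ring of four at the transition state. The varied group therefore sits directly on an atom that gains one bond and gives up another.

What would one say from the structures alone? The forecaster reasoned that the approach of the nitrogen to C1 should set the height of the barrier. It reasoned that a hydroxy oxygen would feed its lone pair into the carbonyl group and should blunt the appetite of C1 for the incoming nitrogen. The aldehyde carbon would have no such donation, and the forecaster expected the hydrogen member to have the lower barrier, by a moderate margin.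

We need a convention for energies: unless something else is named, an energy here is an electronic energy at ωB97M-V/def2-TZVP on geometries from B3LYP-D3(BJ)/def2-SVP in the gas phase, and a barrier is counted from the minimum at the reactant end of the path. On the order of the two members, the blind forecast that the hydrogen member would have the lower barrier holds: the barrier in electronic energy above the minimum at the reactant end of the path at ωB97M-V/def2-TZVP//B3LYP-D3(BJ)/def2-SVP in the gas phase for the hydroxy member, 71.9 kcal/mol, is higher than that for the hydrogen member, 60.4 kcal/mol. Stated as a difference, the barrier in electronic energy above the minimum at the reactant end of the path at ωB97M-V/def2-TZVP//B3LYP-D3(BJ)/def2-SVP in the gas phase of the hydroxy member lies 11.5 kcal/mol above that of the hydrogen member. As for the size of that gap, the blind forecast of 4.0 kcal/mol for the gap by which the hydrogen member would lie below the other, both barriers taken in electronic energy above the minimum at the reactant end of the path at ωB97M-V/def2-TZVP//B3LYP-D3(BJ)/def2-SVP in the gas phase, came out 7.5 kcal/mol too small.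

Now we go round the ring, beginning at C1, where the change was made. For the bond to nitrogen, N9-C1 at the transition state of the hydrogen member, 1.65 Å, is longer than C1-N9 at the transition state of the hydroxy member, 1.57 Å. Before we speak of progress, a definition: bond orders are Wiberg bond orders in the IAO basis, at B3LYP-D3(BJ)/def2-SVP. In those terms, the share of its change in bond order that N9-C1 has made at the transition state of the hydrogen member, 53%, is smaller than the share of its change in bond order that C1-N9 has made at the transition state of the hydroxy member, 62%. The other bond at C1 is C3-C1, and here C3-C1 at the transition state of the hydroxy member, 2.05 Å, is shorter than that bond at the transition state of the hydrogen member, 2.12 Å. In bond order, the share of its change in bond order that C3-C1 has made at the transition state of the hydrogen member, 59%, and that at the transition state of the hydroxy member, 57%, are about the same. For the place of the saddle point on the path, the transition state is central in both members. At the far end of the path, the reaction energy in electronic energy between the minima at the two ends of the path at ωB97M-V/def2-TZVP//B3LYP-D3(BJ)/def2-SVP in the gas phase for the hydroxy member, 29.5 kcal/mol, is higher than that for the hydrogen member, 22.7 kcal/mol.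

That leaves the bond one atom removed from the varied group, the one by which the nitrogen leaves its old acyl carbon. The optimised structures show that C2-N9 at the transition state of the hydroxy member, 1.62 Å, is longer than that bond at the transition state of the hydrogen member, 1.55 Å. Which distance at the transition state goes with the barrier in this pair?

In this pair the lower barrier in electronic energy above the minimum at the reactant end of the path at ωB97M-V/def2-TZVP//B3LYP-D3(BJ)/def2-SVP in the gas phase goes with the shorter C2-N9 distance at the transition state.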